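The ring of atoms in which the bonds change belongs to this reaction: `C[C:2](=[CH2:4])[C:1](C)=[O:3].C[C:9]1=[CH:7]C1>>C[C:2]1=[C:1](C)[O:3][C@H:7]2C[C@@:9]2(C)[CH2:4]1`. At the saddle point it holds six atoms, and they run O3, C1, C2, C4, C9, C7 and back to O3.

As drawn, from left to right, this step is a hetero-Diels-Alder reaction of a heterodiene with an alkene.

What is each partner? The heterodiene is a ketone. Its chain of four reacting atoms starts at the carbonyl oxygen O3, passes through the carbonyl carbon C1 and the alkene carbon C2, and ends at the methylene end C4. The alkene is a three-membered ring of carbon atoms, with its double bond between C9 and C7. An unlabelled methylene group links these two atoms and closes the ring.

What sits on the reacting atoms? C1 carries a methyl group, and so does its neighbour C2. C4 carries two hydrogens, and O3 carries nothing beyond its bond to C1. On the other partner, C9 carries a methyl group and C7 a single hydrogen, and each is also bonded to the ring methylene. The two partners bring three methyl groups between them, and none of the three takes part in the bond changes.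

Which atoms meet? Two bonds form. C4-C9 is a new bond between the methylene end and the methyl-bearing ring carbon. O3-C7 is a new bond between the oxygen and the ring carbon that carries hydrogen.

What happens to the bonds already there? As drawn, every pair of atoms bonded at the start stays bonded at the end. C2-C1 rises to a double bond. C4-C2 drops to a single bond, C1-O3 drops to a single bond, and C9-C7 drops to a single bond.

What does the product look like? It has a six-membered ring of five carbons and one oxygen, and in that ring the double bond joins C1 and C2, each with its methyl group. O3 stands between C1 and C7, and C4 is now a methylene group between C2 and C9. The three-membered ring survives and shares the C9-C7 bond with the six-membered ring. C9 carries its methyl group and no hydrogen, and the structure as drawn fixes the configuration at C7 and C9.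

Counted from the complex of the two partners, the energies are electronic, at B3LYP-D3(BJ)/def2-SVP in the gas phase; how far a bond has come is measured by the share made of its change in Wiberg bond order from end to end of the path.

The barrier comes to 14.3 kcal/mol, the reaction energy to -46.6 kcal/mol.

At the saddle point C4-C9 measures 2.13 Å (bond order 0.38) and O3-C7 measures 2.20 Å (bond order 0.24).

On the mean the two forming bonds have come 31% of their way at the saddle point; the 153 steps of its class computed alike show a median of 36%, eight of ten between 28% and 42%: this step lies inside that span.

Halved at the median of their reaction energies, -28.7 kcal/mol, these steps show a median of 32% at the saddle points of the more downhill half and of 39% in the other half: in this class the bonds have come less far at the saddle points of the more downhill steps; this step is of the more downhill half.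

The 167 classes computed alike, cut in three by their median reaction energies: in the most downhill third (-107.9 kcal/mol to -35.0 kcal/mol) the classes' saddle points lie at a median of 26%, in the middle third at 39%, in the third at the uphill end (-7.8 kcal/mol to +38.4 kcal/mol) at 51%; this step's class, at -28.7 kcal/mol, is of the middle third; for related steps textbooks know this direction, the more downhill the earlier the saddle point, as the Hammond postulate.

In 67 of every 100 steps of this step's class the bond that stands in C4-C9's place is further along at the saddle point than the one in O3-C7's, in 0 the other way round; in 33 the two are level or no call can be made; for this step no call can be made.

Within 8 points of the median of this step's class: there lie eight of ten or more of its steps, and so much a next step of the class has to allow for; less far the more downhill that next step is.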